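`C#[C:4][C:8](N)=O.C[CH2:5][CH3:9]`

I start with the ring. Six atoms carry every change: C4, H5, C5, C9, H9, C8, and back to C4. I trace it on the labelled reaction `C#[C:4][C:8](N)=O.C[CH2:5][CH3:9]>>C[CH:5]=[CH2:9].C#[CH:4].N[CH:8]=O`.

One partner is the amide `C#[C:4][C:8](N)=O`. Its alkyne carbon C4 is bonded to the carbonyl carbon C8. The other partner is propane, `C[CH2:5][CH3:9]`. H5 sits on the middle carbon C5. H9 sits on the methyl carbon C9.

Now I list the changes. C5-H5 breaks. C9-H9 breaks. C8-C4 breaks. H5-C4 forms. H9-C8 forms. C5-C9 rises to a double bond. That leaves three products: propene `C=CC`, acetylene `C#C` and formamide `NC=O`. Two hydrogens cross from the alkane, one to each end of the carbon-carbon bond that is cut.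

My questions are these. Does the path run through one stage or through several? Where on it does the transition state lie? Which of the two hydrogens has crossed further at that point? How far gone is C8-C4 there? How high is the barrier?

I fix the conventions before I touch a number. For the bonds, charges are IAO charges and bond orders are Wiberg bond orders in the IAO basis. For the energies, what follows is electronic energy at B3LYP-D3(BJ)/def2-SVP in the gas phase wherever nothing else is named, with each barrier counted from the complex of the two partners.

I begin at the reactant end. I look at the two hydrogens, still on their carbons, and at their distances to C4 and C8. In the calculation, at 4% of the stretch of the path in which the bonds change the electronic energy at B3LYP-D3(BJ)/def2-SVP in the gas phase is 31.6 kcal/mol above the complex of the two partners, with H5-C4 at 1.86 Å (bond order 0.07), H9-C8 at 1.97 Å (0.03), C5-H5 at 1.10 Å (0.89), C9-H9 at 1.09 Å (0.93), C8-C4 at 1.58 Å (0.92).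

Next I ask about the shape of the path. The path runs in one stage. That is settled, and I move on.

Now the top. As computed, the transition state lies at 55% of the stretch of the path in which the bonds change. By another yardstick, judged by how far the bond changes have come, the transition state is central.

I go to that point and look at each hydrogen between its two carbons, and then at the gap between C8 and C4. There, at 55% of the stretch of the path in which the bonds change the electronic energy at B3LYP-D3(BJ)/def2-SVP in the gas phase is 88.9 kcal/mol above the complex of the two partners, with H5-C4 at 1.18 Å (bond order 0.70), H9-C8 at 1.45 Å (0.35), C5-H5 at 1.62 Å (0.23), C9-H9 at 1.28 Å (0.55), C8-C4 at 1.98 Å (0.39).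

Now the two transfers, one against the other. On the breaking side, at the transition state, C5-H5 is further along than C9-H9. On the forming side, at the transition state, H9-C8 is less advanced than H5-C4.

Within each transfer I ask whether bond loss and bond gain keep pace. For H5, at the transition state, C5-H5 and H5-C4 are about equally far along. For H9, C9-H9 and H9-C8 are about equally far along at the transition state.

Then the carbon-carbon bond. Where does it stand between the two hydrogens? On one side, at the transition state, C8-C4 is less advanced than C5-H5. On the other side, at the transition state, C8-C4 is further along than C9-H9.

Only the height remains. The optimised saddle point stands for an 88.9 kcal/mol barrier in electronic energy above the complex of the two partners at B3LYP-D3(BJ)/def2-SVP in the gas phase. A second treatment of the same geometries yields a 99.6 kcal/mol barrier in electronic energy above the complex of the two partners at ωB97M-V/def2-TZVP//B3LYP-D3(BJ)/def2-SVP in the gas phase.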